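Notes on one step, straight from the drawing: `CC(=O)OC[C:2]1([C:4](=[O:1])[N-:3][O:6][C:8](C)=O)CC1>>CC(=O)OC[C:2]1([N:3]=[C:4]=[O:1])CC1.C[C:8](=O)[O-:6]`. The anion holds a three-membered carbon ring. C2 is a member of that ring, and it also bears a methylene group carrying an acetate ester. C2 is bonded to the carbonyl carbon C4, which bears O1 and the negatively charged N3. N3 is bonded to O6, and O6 bears an acetyl group with its carbonyl carbon at C8.

On the right, N3 is bonded to C2 and C4 stands between N3 and O1, while O6 has left with the acetyl group as acetate. The step drawn here, read from left to right, is a Lossen rearrangement of an O-acyl hydroxamate anion to an isocyanate and a carboxylate ion.

What has to happen: C2-N3 forms, C2-C4 breaks, N3-O6 breaks. Is this a single event, or is there an intermediate on the way? Does N3-O6 open before C2 reaches N3? Where between reactant and product is the saddle point?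

The path runs in one stage, through a saddle point with a single imaginary frequency of 511i cm-1. How long are the three bonds there? The optimised structure has lengths of 1.98 Å for C2-N3 and 1.68 Å for C2-C4 and 2.15 Å for N3-O6 at the transition state. For comparison, the two breaking bonds start from C2-C4 at 1.52 Å at the reactant end of the path and N3-O6 at 1.45 Å. For the forming bond, the end point is C2-N3 at 1.42 Å at the product end of the path.

To compare progress I need bond orders: by bond order is meant the Wiberg bond order in the IAO basis, by charge the IAO charge, at B3LYP-D3(BJ)/ma-def2-SVP (with p functions on hydrogen). How far has each bond come? N3-O6 stands at 72% of its change in bond order at the transition state, while C2-C4 stands at 38% of its change in bond order and C2-N3 stands at 32% of its change in bond order. Along the path C2-N3 lags behind N3-O6, and along the path C2-C4 lags behind N3-O6. On average the three forming and breaking bonds stand at 47% of their change in bond order at the transition state. This is a central transition state.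

Does negative charge shift toward O6 by the saddle point? The oxygen end of that bond has -0.28 e on O6 at the reactant end of the path and then -0.59 e on O6 at the transition state. The nitrogen end has -0.40 e on N3 at the reactant end of the path and then -0.29 e on N3 at the transition state.

Now the height of the step. Unless the sentence names something else, read every energy as electronic energy at ωB97M-V/def2-TZVP on geometries from B3LYP-D3(BJ)/ma-def2-SVP (with p functions on hydrogen) in a conductor-like polarizable continuum model of water and every barrier as measured from the reactant at its lowest located minimum; the geometries were optimised in that medium too. The calculation gives a barrier of 32.7 kcal/mol in electronic energy above the reactant at its lowest located minimum at ωB97M-V/def2-TZVP//B3LYP-D3(BJ)/ma-def2-SVP (with p functions on hydrogen) in a conductor-like polarizable continuum model of water. And where does the step end? It closes with a reaction energy that comes to -24.0 kcal/mol in electronic energy between the separate, relaxed molecules of the two sides at ωB97M-V/def2-TZVP//B3LYP-D3(BJ)/ma-def2-SVP (with p functions on hydrogen) in a conductor-like polarizable continuum model of water.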